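`CC(C)[C:8]#[N+:7][O-:4].C[C:3]#[C:5]C(F)(F)F>>CC(C)[c:8]1[n:7][o:4][c:3](C)[c:5]1C(F)(F)F`

`CC(C)[C:8]#[N+:7][O-:4].CC[C:5]#[C:3]C>>CC[c:5]1[c:8](C(C)C)[n:7][o:4][c:3]1C`

The two reactions shown share their class: either one, taken from left to right as drawn, is a 1,3-dipolar cycloaddition of a nitrile oxide to an alkyne.

The trifluoromethyl member and the ethyl member start from the same nitrile oxide: an isopropyl group on C8, C8 triple-bonded to N7, and N7 bonded to O4, with a formal plus charge on N7 and a formal minus charge on O4. Each left-hand side also holds an alkyne, with C3 and C5 as its triple-bonded carbons and a methyl group on C3. Each right-hand side holds one molecule, a five-membered ring of C8, N7, O4, C3 and C5 with no formal charges. The right-hand side has two bonds that the left-hand side lacks: C8-C5 and O4-C3. The triple bonds C8-N7 and C5-C3 are gone, and each of these atom pairs stays bonded within the ring. The one group that differs stands on C5: a trifluoromethyl group in the trifluoromethyl member, an ethyl group in the ethyl member. On the left-hand side, it sits directly on an alkyne carbon whose bonds change. On the right-hand side, it sits on that same atom, now a ring carbon between C8 and C3 and one end of the new bond C8-C5.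

Lower means more negative or less positive, and a lower member is named only where the two differ by more than 1.0 kcal/mol; only the kind of energy changes; level and medium stay B3LYP-D3(BJ)/def2-SVP and the gas phase; reactants and products keep the structures optimised at B3LYP-D3(BJ)/def2-SVP, where their harmonic frequencies are computed as well; right-hand side less left-hand side, taken between the separate, relaxed molecules of the two sides: that is either member's reaction energy; free energy is meant at 298.15 K, with each molecule as an ideal gas at 1 atm; both reactions join two molecules into one; the entropy lost with the free motion of two molecules enters only the free energy, with a plus sign.

The reaction energies in electronic energy are -85.9 kcal/mol (the trifluoromethyl member) and -79.6 kcal/mol (the ethyl member); the two differ by 6.3 kcal/mol, with the trifluoromethyl member the lower.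

The trifluoromethyl member has a reaction energy of -68.2 kcal/mol in free energy, the ethyl member one of -58.9 kcal/mol; the trifluoromethyl member's reaction energy is the lower of the two, by 9.3 kcal/mol.

On paper, the ethyl member's reaction forwards and the trifluoromethyl member's backwards add up to an exchange, whose energy is the ethyl member's reaction energy less the trifluoromethyl member's.

The step from electronic energy to free energy changes the reaction energy of the trifluoromethyl member by +17.7 kcal/mol and that of the ethyl member by +20.7 kcal/mol; the difference between the two changes by 3.0 kcal/mol, from +6.3 kcal/mol to +9.3 kcal/mol.

From 172 reactions of this class 245 pairs were formed and counted: a reaction energy shifts by 17.8 kcal/mol in the median, a difference by 0.7 kcal/mol (sizes only); eight in ten differences change by 1.3 kcal/mol at most; 156 pairs can be ranked in electronic energy, and in free energy the ranking is unchanged in 143, reversed in none and lost, as too close, in 13; this pair is one of the pairs counted for the class.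

If a further pair from the class is to be judged, the difference in electronic energy is kept as the estimate in free energy, with 1.3 kcal/mol either way covering eight cases out of ten; of the 156 ranked pairs the ranking survives in 143; one reaction energy alone shifts by 17.8 kcal/mol in the median, at least double the 0.7 kcal/mol of a difference; the 1.3 kcal/mol reflects how the differences scatter, not how accurate the harmonic treatment is.

This pair's own difference changes by 3.0 kcal/mol between the two settings, outside the rule's 1.3 kcal/mol; the trifluoromethyl member stays the lower member, in electronic energy and in free energy.

How often such an estimate holds was counted on some computed cases of the class; for further cases it may hold less often.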